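Start at the reactant, `[H]/[N:6]=[N:5]/C[CH:4](C(C)C)[OH:7]`, with every bond still as drawn. It is a secondary alcohol: C4 carries the hydroxyl oxygen O7, the hydrogen H4, an isopropyl group and a methylene group. That methylene is joined to N5, and N5 is double-bonded to N6, which bears one hydrogen of its own. The product is `CC(C)[C:4](C[NH:5][NH2:6])=[O:7]`, a ketone with a hydrazine unit on the carbon next to the carbonyl.

Comparing the two drawings shows what has to happen. Two hydrogens leave the alcohol end and land on the two nitrogens. O7-H7 breaks and N6-H7 forms. C4-H4 breaks and N5-H4 forms. With both hydrogens gone, C4-O7 rises to a double bond, and N5-N6 drops to a single bond. The whole thing is an internal transfer of two hydrogens, alcohol oxidised, nitrogen-nitrogen double bond reduced, and the reacting atoms form a ring of six at the transition state.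

That leaves the questions a chemist wants answered. Do the two hydrogens travel at once or one after the other? Where on the path does the transition state lie? How high is the barrier?

Two conventions are needed to follow the numbers. On the bonding side, the bond orders are of Wiberg's kind, in the IAO basis. On the energy side, what follows is electronic energy at B3LYP-D3(BJ)/def2-SVP in the gas phase wherever nothing else is named, with each barrier counted from the minimum at the reactant end of the path.

Now walk along the path toward the top. The thing to look at is each hydrogen in turn: how close H7 stands to O7 and to N6, and how close H4 stands to C4 and to N5. In the calculation, at 51% of the stretch of the path in which the bonds change the electronic energy at B3LYP-D3(BJ)/def2-SVP in the gas phase is 48.5 kcal/mol above the minimum at the reactant end of the path, with N5-H4 at 1.60 Å (bond order 0.29), N6-H7 at 1.10 Å (0.71), C4-H4 at 1.30 Å (0.57), O7-H7 at 1.56 Å (0.19).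

How near is that point to the saddle itself? According to the computed path, the transition state lies at 53% of the stretch of the path in which the bonds change. Judging the saddle by its bonds, judged by how far the bond changes have come, the transition state is central.

The sequence of the two transfers is the next question. For the hydrogen of the hydroxyl group against the hydrogen on carbon, along the path O7-H7 changes before C4-H4. Seen from the nitrogen side, along the path N5-H4 lags behind N6-H7. For the pair of bonds that hold H4, along the path C4-H4 and N5-H4 change together. Does this sequence split the path into separate parts? As computed, the path has a single stage.

Now the height of the climb. The path tops out with a barrier in electronic energy above the minimum at the reactant end of the path at B3LYP-D3(BJ)/def2-SVP in the gas phase that comes to 48.6 kcal/mol. A single-point energy on the same geometries yields a barrier in electronic energy above the minimum at the reactant end of the path at ωB97M-V/def2-TZVP//B3LYP-D3(BJ)/def2-SVP in the gas phase that comes to 55.6 kcal/mol.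

What remains is the product end. The things to check there are the two new bonds to nitrogen, the distance of H4 from C4, and how close H7 still stands to the carbonyl oxygen O7. Close to the end of the stretch, at 98% of the stretch of the path in which the bonds change the electronic energy at B3LYP-D3(BJ)/def2-SVP in the gas phase is 7.3 kcal/mol above the minimum at the reactant end of the path, with N5-H4 at 1.05 Å (bond order 0.90), N6-H7 at 1.02 Å (0.84), C4-H4 at 2.14 Å (0.01), O7-H7 at 1.74 Å (0.08).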